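Question: in the step `C/[C:6](C[N:2](C)[CH:4]=O)=[CH:5]/O>>C[C@@:6]1([C@@H:5](O)[CH:4]=O)C[N:2]1C`, which bonds change between which atoms, and how does its barrier stand between two levels of calculation, within its class and for a next step?

In the reactant `C/[C:6](=[CH:5]/O)C[N:2](C)[CH:4]=O`, an enol, C5 carries a hydroxyl group and one hydrogen and is double-bonded to C6; C6 carries a methyl group and a methylene group, and that methylene group links it to N2. N2 is an amide nitrogen: besides the methylene group it carries a methyl group and the formyl group, whose carbon is C4, bearing one hydrogen and a doubly bonded oxygen. A carbon-carbon bond forms, a carbon-nitrogen bond forms, a carbon-nitrogen bond breaks and a carbon-carbon double bond becomes a single bond: this step and the other members of its class, steps that start from one molecule, taken from two public data sets and computed anew, share this pattern of bonds. The sorting looks at the changing bonds and at which of them share an atom, at nothing beyond in the molecule; the members hold up to 10 non-hydrogen atoms.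

The formyl carbon C4 is the atom that changes partners: the N2-C4 bond breaks and the C4-C5 bond forms. The C6-C5 bond drops to a single bond. The N2-C6 bond forms. At the saddle point the reacting atoms N2, C4, C5 and C6 form a ring of four atoms. The product `C[N:2]1C[C@@:6]1(C)[C@@H:5](O)[CH:4]=O` holds a new three-membered aziridine ring of N2, C6 and the methylene carbon. C6 now bears the methyl group and C5 as well as its two ring bonds, and C5 bears the hydroxyl group, one hydrogen and the formyl group; C5 and C6 are stereocentres as drawn.

Gas phase, electronic energies, barriers from the minimum at the reactant end of the path; the geometries come from B3LYP-D3(BJ)/def2-SVP. This step's barrier is 72.7 kcal/mol at M06-2X/def2-TZVP and 70.5 kcal/mol at ωB97M-V/def2-TZVP: it moves by -2.2 kcal/mol. Among the 182 steps of its class computed alike the median move is -1.1 kcal/mol; between -2.2 kcal/mol and -0.2 kcal/mol lie eight of ten: this step lies at the lower edge of that span. For a next step computed alike expect the barrier at ωB97M-V/def2-TZVP within 1.1 kcal/mol of its barrier at M06-2X/def2-TZVP plus the class's median: of the steps counted, eight of ten or more bear that out. Taken as it is, this step's barrier at M06-2X/def2-TZVP misses the one at ωB97M-V/def2-TZVP by 2.2 kcal/mol; with the median added the sum reads 71.6 kcal/mol and misses by 1.1 kcal/mol: within the allowance. This step is one of the 182 steps counted.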